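Question: which way round does the azide `COC(=O)[N:4]=[N+:1]=[N-:5]` add across the alkene `O=[N+]([O-])[CH:3]=[CH2:2]`, and what barrier does each orientation have?

In the azide the ester group sits on N4, N1 stands in the middle of the three-nitrogen chain, and N5 at its far end carries no group. In the alkene the nitro group sits on C3, and C2 is a bare methylene end. Two orientations are open. The substituted carbon at terminal nitrogen path is `COC(=O)[N:4]=[N+:1]=[N-:5].O=[N+]([O-])[CH:3]=[CH2:2]>>COC(=O)[N:4]1[N:1]=[N:5][C@H:3]([N+](=O)[O-])[CH2:2]1`, in which N4-C2 and N5-C3 form. The substituted carbon at substituted nitrogen path is `COC(=O)[N:4]=[N+:1]=[N-:5].O=[N+]([O-])[CH:3]=[CH2:2]>>COC(=O)[N:4]1[N:1]=[N:5][CH2:2][C@@H:3]1[N+](=O)[O-]`, in which N4-C3 and N5-C2 form. In each product the C2-C3 double bond of the alkene and the N1-N4 double bond of the azide have dropped to single bonds, and a ring of five atoms has closed.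

The forecaster reasoned that the filled orbital of the azide would meet the empty orbital of the alkene. It thought that this filled orbital would have its larger lobe on N4. The forecaster judged that the empty orbital would be heavily weighted on C2. Matching the large lobes would pair N4 with C2 and N5 with C3. Charge building at C3 should spread onto the nitro group and should lower that barrier further. The forecaster assumed that N4 would prefer the bare methylene and that C3 would prefer the unsubstituted N5. The other pairing should put the ester group beside the nitro group and should leave charge at C2 with nothing to stabilize it. The forecaster expected that the substituted carbon at terminal nitrogen path would have the lower barrier. It also guessed how wide the gap between the two paths would be.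

Unless something else is named, barriers are counted from the separated molecules and given in electronic energy, in the gas phase, at ωB97M-V/def2-TZVP//B3LYP-D3(BJ)/def2-SVP. For the order of the two paths: the blind forecast that the substituted carbon at terminal nitrogen path would have the lower barrier holds: the barrier in electronic energy above the separated molecules at ωB97M-V/def2-TZVP//B3LYP-D3(BJ)/def2-SVP in the gas phase on the substituted carbon at terminal nitrogen path, 18.2 kcal/mol, is lower than that on the substituted carbon at substituted nitrogen path, 20.4 kcal/mol. The blind forecast of 4.0 kcal/mol for the gap by which the substituted carbon at terminal nitrogen path would lie below the other, both barriers taken in electronic energy above the separated molecules at ωB97M-V/def2-TZVP//B3LYP-D3(BJ)/def2-SVP in the gas phase, came out 1.8 kcal/mol too large, which counts as a hit.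

In the calculation, the barrier in electronic energy above the separated molecules at ωB97M-V/def2-TZVP//B3LYP-D3(BJ)/def2-SVP in the gas phase of the substituted carbon at substituted nitrogen path lies 2.2 kcal/mol above that of the substituted carbon at terminal nitrogen path. The substituted carbon at terminal nitrogen path is favoured over the substituted carbon at substituted nitrogen path, of the paths computed.

What do the two transition states look like? The bond orders are of Wiberg's kind, in the IAO basis, at B3LYP-D3(BJ)/def2-SVP. Taking the new bonds one path at a time, N4-C2 has made 40% of its change in bond order at the transition state of the substituted carbon at terminal nitrogen path, and N5-C3 has made 31% of its change in bond order. The other orientation has its own two figures: N4-C3 has made 33% of its change in bond order at the transition state of the substituted carbon at substituted nitrogen path, and N5-C2 has made 41% of its change in bond order. Placed side by side, the two paths are about the same in the mean share of their change in bond order that the two forming bonds have made and the synchronicity, all at the transition state. As for the place of the saddle point along the reaction, the transition state is early in both paths.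

The comparison of the barriers can be made once more: the barrier in electronic energy above the separated molecules at B3LYP-D3(BJ)/def2-SVP in the gas phase on the substituted carbon at terminal nitrogen path, 11.7 kcal/mol, is lower than that on the substituted carbon at substituted nitrogen path, 13.3 kcal/mol. Finally, for the two ring products, the reaction energy in electronic energy between the separate, relaxed molecules of the two sides at ωB97M-V/def2-TZVP//B3LYP-D3(BJ)/def2-SVP in the gas phase on the substituted carbon at terminal nitrogen path, -28.4 kcal/mol, is higher than that on the substituted carbon at substituted nitrogen path, -32.2 kcal/mol.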